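What happens to the atoms in this step, and how high is its barrier?

Look at what sits on the reacting atoms in the reaction as drawn: `C[S@@:8](=[O:1])[CH2:4][CH:7]1CCCC1>>C[S:8][OH:1].C1CC[C:7](=[CH2:4])C1`. As drawn, from left to right, this step is a sulfoxide syn elimination.

The reactant is a single molecule, and its sulfur, S8, bears three groups: a methyl group, the oxygen O1 and the methylene carbon C4. The drawing gives S8 a defined configuration, so this sulfur is a stereocentre. C4 carries two hydrogens and links S8 to C7. C7 bears one hydrogen, H7, and is a member of the ring. The ring in the reactant counts five carbon atoms, with no double bond among them. Four of these carbons are plain methylene groups, and they take no part in any bond change, nor does the methyl group on S8. O1 carries no hydrogen in the reactant. Read along the atoms from O1, and the path runs through S8, C4 and C7 to H7. No atom carries a formal charge in any of the three structures as drawn.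

Two bonds break, H7-C7 and C4-S8, and H7-O1 is the new bond. C7-C4, single as drawn in the reactant, rises to a double bond, and S8-O1, double as drawn, drops to a single bond. One molecule gives two. In methanesulfenic acid, `CSO`, sulfur now bears a methyl group and a hydroxyl group. In methylenecyclopentane, `C=C1CCCC1`, the ring is intact and now carries a methylene end on its new double bond.

Counted from the reactant at its lowest located minimum: electronic energies, gas phase, geometries from B3LYP-D3(BJ)/def2-SVP throughout. +13.4 kcal/mol: by so much this step's barrier moves from B3LYP-D3(BJ)/def2-SVP, 24.0 kcal/mol, to ωB97M-V/def2-TZVP, 37.4 kcal/mol. That move has a median of +12.1 kcal/mol in its class (48 steps computed alike) and runs from +10.3 kcal/mol to +13.9 kcal/mol in eight of ten: this step lies inside that span. In eight of ten or more of these steps the class's median, added to the barrier at B3LYP-D3(BJ)/def2-SVP, gave the barrier at ωB97M-V/def2-TZVP to within 1.8 kcal/mol: on a next step of the class computed alike allow for that much. This step's own sum, 36.1 kcal/mol, misses its barrier at ωB97M-V/def2-TZVP by 1.3 kcal/mol: within the allowance; taken as it is, the barrier at B3LYP-D3(BJ)/def2-SVP misses that at ωB97M-V/def2-TZVP by 13.4 kcal/mol; this step is itself among the 48 steps counted.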